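`C=CC[N+:3](=[CH2:1])[O-:4].N#CC[CH:2]=[CH2:5]>>C=CC[N:3]1[CH2:1][C@@H:2](CC#N)[CH2:5][O:4]1`

`CC[N+:3](=[CH2:1])[O-:4].N#CC[CH:2]=[CH2:5]>>CC[N:3]1[CH2:1][C@@H:2](CC#N)[CH2:5][O:4]1`

Read from left to right, both reactions drawn here are of one class: each is a 1,3-dipolar cycloaddition of a nitrone to an alkene.

One group separates the two structures: the allyl member carries an allyl group on N3 of the nitrone, and the ethyl member carries an ethyl group on that same nitrogen. Everything else in the drawings is the same. Each nitrone is a three-atom unit of C1, N3 and O4, with a double bond from the methylene carbon C1 to N3, a formal plus charge on N3 and a formal minus charge on O4. The partner in both reactions is one alkene: a terminal methylene carbon C5 is doubly bonded to C2, and C2 bears a cyanomethyl group. In both members, C1-C2 forms and O4-C5 forms. C1-N3 drops to a single bond, and C2-C5 drops to a single bond. The changed group sits on N3, the middle atom of the three. N3 takes on no new bond and stands directly next to C1 and O4, which each take on one. The allyl group keeps its own double bond in the product. Each product is a neutral five-membered ring of N3, C1, C2, C5 and O4, with the cyanomethyl group on C2 and the allyl or ethyl group still on N3.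

A barrier means, for both members, the height above the separated molecules; both media are asked on one set of geometries, optimised in the gas phase; gaps of 1.0 kcal/mol or less are left uncalled; the barriers are told in electronic energy, all of them at B3LYP-D3(BJ)/def2-SVP. The members are compared by their exo transition states, and the endo ones are left out. For the allyl member the barrier in the gas phase is 6.9 kcal/mol, for the ethyl member it is 8.3 kcal/mol; the gap is 1.4 kcal/mol, and the lower barrier is the allyl member's. In a conductor-like polarizable continuum model of toluene the barrier is 8.6 kcal/mol for the allyl member and 9.9 kcal/mol for the ethyl member, a gap of 1.3 kcal/mol with the allyl member as the lower. The change from the gas phase to the conductor-like model of toluene moves the allyl member's barrier by +1.7 kcal/mol and the ethyl member's by +1.6 kcal/mol: the gap (the ethyl member's barrier less the allyl member's) goes from +1.4 kcal/mol to +1.3 kcal/mol and so moves by 0.1 kcal/mol. Over 161 counted pairs, made of 208 reactions of this class, a gap moves by 0.2 kcal/mol in the median where a barrier moves by 1.5 kcal/mol (sizes alone), and by 0.5 kcal/mol or less in eight pairs of ten; where the gap is called in the gas phase, in 97 pairs, the order holds in the conductor-like model of toluene in 87, turns in none and is too close to call in 10; this pair is among those counted. If a further pair of this class is in question, take the gap in the gas phase as the estimate of the gap in the conductor-like model of toluene, usually to within 0.5 kcal/mol; the barriers themselves move at least twice as far: 1.5 kcal/mol in the median against 0.2 kcal/mol; the 0.5 kcal/mol comes from the spread of the gaps' moves and holds nothing of the error of the continuum model. With 0.1 kcal/mol, the move of this pair's gap lies within the 0.5 kcal/mol that eight of ten keep; the order of the two holds, with the allyl member the lower in the gas phase as in the conductor-like model of toluene.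

How often such an estimate holds was counted on some computed cases of the class; for further cases it may hold less often.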